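Student: When `CC=O` meets `NC(N)=NO` and the two double bonds close on each other, which new bond counts for what at the saddle point, and how high is the barrier?

Let us read the drawing, `C[CH:7]=[O:5].N[C:6](N)=[N:2]O>>C[CH:7]1[O:5][C:6](N)(N)[N:2]1O`. In the aldehyde, C7 bears a methyl group and a hydrogen and is doubly bonded to O5. In the other reactant, C6 bears two amino groups and is doubly bonded to N2, and N2 bears a hydroxyl group. In the product `C[CH:7]1[O:5][C:6](N)(N)[N:2]1O` these four atoms make a four-membered ring. Two bonds form, C7-N2 and O5-C6. C7-O5 drops to a single bond, and C6-N2 drops to a single bond as well.

From the structures alone, the forecaster reasoned that the amino lone pairs push electron density through C6 onto N2, so that N2 should act as the nucleophile. It reasoned that C7 would be an ordinary electrophilic carbonyl carbon. The forecaster pictured C6 taking on positive character supported by its amino groups, while O5 would turn negative and fold onto C6. One would therefore expect C7-N2 to be the tighter and more developed of the two contacts at the saddle point. For the barrier, the forecaster argued that the small ring, the two consumed pi bonds, the unsupported charge separation and an awkward four-centre closure should make it high, and that the amino push should bring it down somewhat.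

The energies are electronic energies at B3LYP-D3/TZVP in the gas phase, each side as the set optimised it, each molecule on its own: the energies and the saddle point come from the RGD1 data set, which assigned the saddle point to this reaction with a trained classifier and reports no path followed from it at a DFT level. Ours are the bond orders (Wiberg, IAO basis) and the IAO charges, at B3LYP-D3(BJ)/def2-SVP on the set's geometries.

The four reacting atoms form a ring of four at the saddle point, whose geometry shows lengths of 1.60 Å for C7-N2 and 2.12 Å for O5-C6 at the transition state. For the carbon-nitrogen contact, the forecast of 1.95 Å for C7-N2 came out 0.35 Å too long. The forecast of 2.35 Å for O5-C6 came out 0.23 Å too long.

How far has each bond come? The bond orders speak to that: C7-N2 stands at 78% of its change in bond order, and O5-C6 stands at 25% of its change in bond order. Setting the two side by side: the blind forecast that C7-N2 would be further along than O5-C6 at the transition state holds: C7-N2 is further along than O5-C6 at the transition state. As for the two former double bonds, the same picture holds a C7-O5 bond order of 1.18 at the transition state and a C6-N2 bond order of 1.08. On average the two forming bonds stand at 51% of their change in bond order, and the transition state is central.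

Now the energies. The calculation finds a barrier above the separate reactants that comes to 31.9 kcal/mol. On that height, the blind forecast of 33.0 kcal/mol for the barrier came out 1.1 kcal/mol too high, which counts as a hit. Comparing the two sides yields a 9.5 kcal/mol reaction energy. For the way back, ring opening faces a reverse barrier above the product that comes to 22.4 kcal/mol.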